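Look at what you have on the board. In `C=C[C:4]#[N+:1][O-:8]` the carbon C4 carries a vinyl group and is triply bonded to N1, and N1 carries O8 with its negative charge. In `[CH2:7]=[C:5](C)F` the double bond joins two carbons: C5 bears a methyl group and a fluorine, and C7 is a bare methylene end. What can happen when these two molecules meet? A ring of five atoms closes, and you can close it in two ways.

On the substituted carbon at oxygen path, C4-C7 and O8-C5 form, and you can follow the atoms in `C=C[C:4]#[N+:1][O-:8].C[C:5](F)=[CH2:7]>>C=C[C:4]1=[N:1][O:8][C@@:5](C)(F)[CH2:7]1`. On the substituted carbon at carbon path, C4-C5 and O8-C7 form, and the product is `C=C[C:4]1=[N:1][O:8][CH2:7][C@:5]1(C)F`. In both, C4-N1 drops to a double bond, and the carbon-carbon double bond of `C=C(C)F` drops to a single bond. So the whole question is this: which end of that double bond meets O8?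

What can you say from the drawing alone? From the structures, the forecaster expected that two arguments would point the same way. The forecaster reasoned that the bond to O8 would be the long and tolerant one at the transition state. It reasoned that the methyl group and the fluorine on C5 would be best placed at that oxygen end, and that the bare C7 would approach C4. The vinyl group on C4 was thought to add to the same preference. The forecaster argued that C7 would be the nucleophilic end of its molecule and that C4 would be the electrophilic end of the other. It judged that C5 with O8 would be the polarity-matched pairing. The forecaster expected that the path with C5 at oxygen would have the lower barrier, and it reasoned that the two groups on C5 would make the gap larger than a single group would.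

One convention comes ahead of any number: the level is ωB97M-V/def2-TZVP//B3LYP-D3(BJ)/def2-SVP in the gas phase and the energies are given in electronic energy, unless something else is named; a barrier is counted from the separated molecules. The blind forecast that the substituted carbon at oxygen path would have the lower barrier holds: the barrier in electronic energy above the separated molecules at ωB97M-V/def2-TZVP//B3LYP-D3(BJ)/def2-SVP in the gas phase on the substituted carbon at carbon path, 20.2 kcal/mol, is higher than that on the substituted carbon at oxygen path, 13.9 kcal/mol. On the size of the gap, the blind forecast of 3.5 kcal/mol for the gap by which the substituted carbon at oxygen path would lie below the other, both barriers taken in electronic energy above the separated molecules at ωB97M-V/def2-TZVP//B3LYP-D3(BJ)/def2-SVP in the gas phase, came out 2.8 kcal/mol too small.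

Where does that leave the fork? The substituted carbon at oxygen path is favoured over the substituted carbon at carbon path, of the paths computed, and the barrier in electronic energy above the separated molecules at ωB97M-V/def2-TZVP//B3LYP-D3(BJ)/def2-SVP in the gas phase of the substituted carbon at carbon path lies 6.3 kcal/mol above that of the substituted carbon at oxygen path.

Now go to the two transition states, and take the convention for the electrons with you: the charges are IAO charges and the bond orders are of Wiberg's kind, in the IAO basis, at B3LYP-D3(BJ)/def2-SVP. How far along is each path? The transition state is early in both paths, and the mean share of their change in bond order that the two forming bonds have made at the transition state of the substituted carbon at oxygen path, 23%, is smaller than that at the transition state of the substituted carbon at carbon path, 30%. How evenly do the two forming bonds move? The synchronicity at the transition state of the substituted carbon at oxygen path, 0.76, is smaller than that at the transition state of the substituted carbon at carbon path, 0.89.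

Next, the charges, atom by atom. Take C4 and O8, the two atoms of `C=C[C:4]#[N+:1][O-:8]` that receive the new bonds. The charge on C4 at the transition state of the substituted carbon at oxygen path, 0.04 e, and that at the transition state of the substituted carbon at carbon path, 0.03 e, are about the same, and the charge on O8 at the transition state of the substituted carbon at oxygen path, -0.33 e, is more negative than that at the transition state of the substituted carbon at carbon path, -0.29 e. Then turn to the other molecule. Its two carbons carry 0.34 e on C5 at the transition state of the substituted carbon at oxygen path and -0.37 e on C7. On the rival path, the same two atoms carry 0.27 e on C5 at the transition state of the substituted carbon at carbon path and -0.29 e on C7.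

What about the two ring products? The reaction energy in electronic energy between the separate, relaxed molecules of the two sides at ωB97M-V/def2-TZVP//B3LYP-D3(BJ)/def2-SVP in the gas phase on the substituted carbon at oxygen path, -58.6 kcal/mol, is lower than that on the substituted carbon at carbon path, -46.3 kcal/mol.

And how does the pair of barriers look at the level of the geometries? The barrier in electronic energy above the separated molecules at B3LYP-D3(BJ)/def2-SVP in the gas phase on the substituted carbon at oxygen path, 9.0 kcal/mol, is lower than that on the substituted carbon at carbon path, 15.5 kcal/mol.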